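The bonds that have to be made and broken are read from the reaction as drawn: `C[C@:7]1(c2ccc([N+](=O)[O-])cc2)[CH:8]=[CH:1][CH2:5][S:6]1(=O)=O>>C/[C:7](c1ccc([N+](=O)[O-])cc1)=[CH:8]\[CH:1]=[CH2:5].O=[S:6]=O`.

The step drawn here, read from left to right, is a cheletropic loss of sulfur dioxide from a 3-sulfolene to a diene.

Which bonds are gone on the product side? C7-S6 and C5-S6 are gone, the two bonds that tie the sulfur into the ring. S6 departs with its two oxygens as the separate molecule `O=S=O`, bonded to no carbon.

Which bonds are new? No two atoms that stand apart in the reactant are joined on the product side. The change lies along the carbon chain C7, C8, C1, C5. C7-C8 rises to a double bond, C1-C5 rises to a double bond, and C8-C1 drops to a single bond.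

What is the molecule on the left? The reactant `C[C@:7]1(c2ccc([N+](=O)[O-])cc2)[CH:8]=[CH:1][CH2:5][S:6]1(=O)=O` is a five-membered ring of four carbons and one sulfur, with two oxygens on the sulfur and one carbon-carbon double bond. That double bond lies between C8 and C1.

What sits at the two carbons that lose the sulfur? C7 carries a methyl group and a para-nitrophenyl group and is drawn as a stereocentre. C5 is a methylene carbon.

What is the organic molecule on the right? The product `[CH2:5]=[CH:1]/[CH:8]=[C:7](\C)c1ccc([N+](=O)[O-])cc1` is an open-chain diene with C5 as its terminal methylene carbon. C7 is no stereocentre there. Across C7-C8 the methyl group stands cis to C1, and the para-nitrophenyl group stands trans to it.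

Both reaction energies are taken between the separate, relaxed molecules of the two sides, the reactant side's energy being taken off the product side's; everything here is at B3LYP-D3(BJ)/def2-SVP in the gas phase, the geometries and harmonic frequencies too; in this class one molecule becomes two.

In electronic energy the reaction energy is 5.2 kcal/mol, with zero-point energy 1.8 kcal/mol: this step's correction comes to -3.4 kcal/mol.

The correction is a change in zero-point energy, the energy that every vibration keeps even at absolute zero: two molecules made from one have fewer vibrations together than the one had.

For the 8,144 computed steps of whatever class in which one molecule becomes two, the largest with 24 non-hydrogen atoms, -3.8 kcal/mol is the median correction, and from -5.0 kcal/mol to -2.4 kcal/mol lie four in five; so a step of no known class is estimated by its electronic reaction energy less 3.8 kcal/mol, with 1.4 kcal/mol as the margin.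

Counting this class alone, 493 steps give a median correction of -3.5 kcal/mol, four in five between -3.8 kcal/mol and -3.2 kcal/mol; the step told here stands inside that range.

For a further step of the class: take 3.5 kcal/mol off its electronic reaction energy to obtain the one with zero-point energy; margin 0.3 kcal/mol (how far that range reaches from its median); the two margins come from how far the corrections scatter; the error of the level itself is in neither.

On this step, by the count of molecules alone, 5.2 kcal/mol less 3.8 kcal/mol gives 1.4 kcal/mol, 0.4 kcal/mol from the computed 1.8 kcal/mol: inside the count's margin of 1.4 kcal/mol.

With the class known, 5.2 kcal/mol less 3.5 kcal/mol comes to 1.7 kcal/mol, which leaves 0.1 kcal/mol to the computed 1.8 kcal/mol, inside the class's margin of 0.3 kcal/mol; on this step the class's rule is the closer of the two. B3LYP-D3(BJ)/def2-SVP puts this step's electronic reaction energy too low: on the same geometries ωB97M-V/def2-TZVP gives +13.6 kcal/mol.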